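`N#CC[C:2]1=[CH:1][CH:8]=[CH:4][CH2:9][S:7]1>>N#CC[C:2](/[CH:1]=[CH:8]\[CH:4]=[CH2:9])=[S:7]`

`COC(=O)[C:2]1=[CH:1][CH:8]=[CH:4][CH2:9][S:7]1>>COC(=O)[C:2](/[CH:1]=[CH:8]\[CH:4]=[CH2:9])=[S:7]`

The two reactions drawn here belong to one class: read from left to right, each is a six-electron ring opening of a 2H-thiopyran, in which the bond from sulfur to the saturated ring carbon breaks, to an open-chain thiocarbonyl compound with a cis middle double bond.

Both reactions share one ring skeleton and one set of bond changes. Each reactant is a six-membered ring that contains one sulfur atom. Going round the ring, S7 is bonded to C2, C2 is doubly bonded to C1, C1 is bonded to C8, C8 is doubly bonded to C4, C4 is bonded to the methylene carbon C9, and C9 closes the ring at S7. In the cyanomethyl member and in the methoxycarbonyl member alike, S7-C9 breaks. S7-C2 rises to a double bond. C8-C1 rises to a double bond. C9-C4 rises to a double bond. C1-C2 drops to a single bond. C4-C8 drops to a single bond. The one changed group sits on C2: the cyanomethyl member has a methylene carbon bearing a cyano group there, and the methoxycarbonyl member has an ester group, bonded through its carbonyl carbon. C2 is an end of S7-C2 and of C1-C2, and it stands next to S7, the atom that loses its bond to C9. Each product is an open chain in which C2 carries the thiocarbonyl sulfur S7 and the changed group, and the chain runs through C1, C8 and C4 to the terminal methylene carbon C9.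

No structure is optimised anew for the other kind of energy: geometries and harmonic frequencies are those of B3LYP-D3(BJ)/def2-SVP; the two barriers have one kind of zero: the reactant at its lowest located minimum; at 1.0 kcal/mol or less a gap counts as too close to call; the level B3LYP-D3(BJ)/def2-SVP and the gas phase hold for every barrier here; the free energies are for 298.15 K, each molecule taken as an ideal gas at 1 atm.

For the cyanomethyl member the barrier in electronic energy is 26.0 kcal/mol, for the methoxycarbonyl member it is 28.5 kcal/mol: the cyanomethyl member has the lower one, by 2.5 kcal/mol.

In free energy, the cyanomethyl member has a barrier of 24.1 kcal/mol and the methoxycarbonyl member one of 26.8 kcal/mol; the gap is 2.7 kcal/mol, and the lower barrier is the cyanomethyl member's.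

The cyanomethyl member's barrier moves by -1.9 kcal/mol from electronic energy to free energy, the methoxycarbonyl member's by -1.7 kcal/mol; taken as the methoxycarbonyl member's barrier less the cyanomethyl member's, the gap is +2.5 kcal/mol in electronic energy and +2.7 kcal/mol in free energy, a move of 0.2 kcal/mol.

Across 263 counted pairs of 242 reactions in this class, 1.6 kcal/mol is the median size of a barrier's move and 0.2 kcal/mol that of a gap's; eight of ten gaps move by 0.7 kcal/mol or less; the order that is called in electronic energy, in 160 pairs, stands in free energy in 150, is turned round in none and is too close to call in 10; the count holds this pair too.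

If a further pair of this class is in question, the gap in free energy is estimated as the gap in electronic energy, plus or minus 0.7 kcal/mol in eight cases of ten; a barrier by itself moves by 1.6 kcal/mol in the median, at least twice as far as a gap (0.2 kcal/mol); how true the harmonic treatment is lies outside these numbers.

This pair's own move of the gap, 0.2 kcal/mol, lies within the 0.7 kcal/mol of eight in ten; the pair's order holds: the cyanomethyl member has the lower barrier in electronic energy and in free energy.

How often such an estimate holds was counted on some computed cases of the class; for further cases it may hold less often.

B3LYP-D3(BJ)/def2-SVP puts the electronic barriers too low: on the same geometries ωB97M-V/def2-TZVP gives 33.9 kcal/mol for the cyanomethyl member and 35.8 kcal/mol for the methoxycarbonyl member.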